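A: What has to happen to carry the left structure to the right one in `CCCC(C)(C)[S@H+:8][SiH2-:1]>>CCCC(C)(C)[S:8][SiH3:1]`?

B: Start with the two bonds at stake: Si1-H8 forms and S8-H8 breaks. The step drawn here, read from left to right, is a shift of a hydrogen from sulfur to silicon in the Lewis adduct of a silylene with a single thiol molecule, the second half of the insertion into the S-H bond, computed in the gas phase.

Now read the left side. S8 carries H8, Si1 and a tertiary carbon, and that carbon bears two methyl groups and a propyl chain. S8 has a formal positive charge, while Si1, with two further hydrogens, has a formal negative one. On the right both formal charges are gone, S8 has lost its hydrogen, and Si1 carries three. None of the bonds in the alkyl group changes in the drawing.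

That leaves several open questions. How far does H8 stand from each partner at the saddle point? How far has each bond come there, and where does that point lie between the two ends? What becomes of the charges on the two heavy atoms? How high is the climb, and where does the step end?

Take the geometry. The path begins with S8-H8 measuring 1.35 Å at the reactant end of the path. The saddle point, with a single imaginary frequency of 915i cm-1, has lengths of 1.64 Å for Si1-H8 and 1.64 Å for S8-H8 at the transition state. Compare Si1-H8 measuring 1.49 Å at the product end of the path.

To judge progress we need a measure: bond orders are Wiberg bond orders in the IAO basis and charges are IAO charges, at B3LYP-D3(BJ)/def2-SVP. Si1-H8 has made 60% of its change in bond order at the transition state, and S8-H8 has made 59% of its change in bond order. At the transition state, Si1-H8 and S8-H8 are about equally far along, with a synchronicity of 0.99 at the transition state. This is a central transition state, and the path has a single stage.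

What about the link that holds the two heavy atoms? Drawn single on both sides, it appears at the saddle point with a bond order of 0.81 for Si1-S8 at the transition state.

And the charges? The silicon atom appears as Si1 with a charge of -0.09 e at the reactant end of the path, and then as Si1 with a charge of 0.16 e at the transition state. The sulfur atom appears as S8 with a charge of 0.18 e at the reactant end of the path, and then as S8 with a charge of -0.07 e at the transition state.

Now for the energy, where one convention applies: unless something else is named, barriers are counted from the minimum at the reactant end of the path and given in free energy (harmonic, 1 atm), in the gas phase, at PBE0-D3(BJ)/def2-SVP//B3LYP-D3(BJ)/def2-SVP. The step has to pass a barrier that comes to 16.1 kcal/mol in free energy (harmonic, 1 atm) above the minimum at the reactant end of the path at PBE0-D3(BJ)/def2-SVP//B3LYP-D3(BJ)/def2-SVP in the gas phase. It closes with a -40.7 kcal/mol reaction energy in free energy (harmonic, 1 atm) between the minima at the two ends of the path at PBE0-D3(BJ)/def2-SVP//B3LYP-D3(BJ)/def2-SVP in the gas phase.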